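`C=C[C:4]#[N+:5][O-:1].C1CC1[C:6]#[CH:3]>>C=C[c:4]1[n:5][o:1][c:6](C2CC2)[cH:3]1`

`C=C[C:4]#[N+:5][O-:1].CC(C)(C)[C:6]#[CH:3]>>C=C[c:4]1[n:5][o:1][c:6](C(C)(C)C)[cH:3]1`

Read from left to right, both reactions drawn here are of one class: each is a 1,3-dipolar cycloaddition of a nitrile oxide to an alkyne.

What stays the same in both reactions is the nitrile oxide: a chain of three atoms in which C4 is triple-bonded to N5 and N5 is bonded to O1, with a formal positive charge on N5, a formal negative charge on O1 and a vinyl group on C4. Its partner in the cyclopropyl member and in the tert-butyl member is a terminal alkyne, with a triple bond between C3, which carries a hydrogen, and C6. In both reactions, two bonds form: C4-C3 joins one end of the nitrile oxide to the alkyne, and O1-C6 joins the other end. No bond breaks. C4-N5 drops to a double bond, and C3-C6 drops to a double bond. The one group that is changed sits on C6, an atom that gains a bond: the cyclopropyl member has a three-membered carbon ring attached there, and the tert-butyl member has a carbon bearing three methyl groups. Each product is an isoxazole, a five-membered ring of O1, N5, C4, C3 and C6, and it keeps the vinyl group on C4.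

Both media use one set of geometries, optimised in the gas phase; which barrier is the lower is said only for gaps over 1.0 kcal/mol; both members' barriers are counted from the separated molecules; the barriers are given in electronic energy, all of them at B3LYP-D3(BJ)/def2-SVP. In the gas phase the calculation gives 10.2 kcal/mol for the cyclopropyl member and 9.0 kcal/mol for the tert-butyl member; the tert-butyl member's is the lower by 1.2 kcal/mol. The barriers in a conductor-like polarizable continuum model of acetonitrile are 11.8 kcal/mol for the cyclopropyl member and 11.1 kcal/mol for the tert-butyl member, a gap of 0.7 kcal/mol: too close to call. The barriers move by +1.6 kcal/mol for the cyclopropyl member and by +2.1 kcal/mol for the tert-butyl member between the gas phase and the conductor-like model of acetonitrile; taken as the tert-butyl member's barrier less the cyclopropyl member's, the gap is -1.2 kcal/mol in the gas phase and -0.7 kcal/mol in the conductor-like model of acetonitrile, a move of 0.5 kcal/mol. For the 342 pairs counted in this class, which 234 reactions make up, by size, the median move is 2.0 kcal/mol for a barrier and 0.3 kcal/mol for a gap, and eight gaps of ten move by 0.9 kcal/mol or less; 180 of the pairs have a gap that is called in the gas phase: in the conductor-like model of acetonitrile the order is kept in 152 of these, turned round in none and too close to call in 28; this pair is one of those counted. If a further pair of this class is in question, carry the gap over from the gas phase to the conductor-like model of acetonitrile unchanged and allow 0.9 kcal/mol, which covers eight cases of ten; a single barrier is another matter: its median move, 2.0 kcal/mol, is at least twice the gap's, 0.3 kcal/mol; the 0.9 kcal/mol comes from the spread of the gaps' moves and says nothing of the error of the continuum model. This pair's own move of the gap, 0.5 kcal/mol, lies within the 0.9 kcal/mol that covers eight cases of ten; the order of the two is called in the gas phase and too close to call in the conductor-like model of acetonitrile.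

How often such an estimate holds was counted on some computed cases of the class; for further cases it may hold less often.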